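`C[C:5]#[N+:3][CH2-:8].CCC[C:6]#[C:2]C`

The bonds to make are C5-C2 and C8-C6, and none has to break, in `C[C:5]#[N+:3][CH2-:8].CCC[C:6]#[C:2]C>>CCC[C:6]1=[C:2](C)[C:5](C)=[N:3][CH2:8]1`. On the left stand two molecules, on the right a single ring. The step drawn here, read from left to right, is a 1,3-dipolar cycloaddition of a nitrile ylide to an alkyne.

The ylide `[CH2-:8][N+:3]#[C:5]C` is a chain of four heavy atoms: a methyl group on C5, C5 triple-bonded to N3, and N3 bonded to C8. N3 carries a formal plus charge, and C8, a methylene end, carries a formal minus charge. The alkyne `C[C:2]#[C:6]CCC` is a six-carbon chain with its triple bond between C2 and C6; C2 bears a methyl group and C6 a propyl group. The pairing is specific: methyl-bearing C5 meets methyl-bearing C2, and the methylene carbon C8 meets propyl-bearing C6.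

The product `CCC[C:6]1=[C:2](C)[C:5](C)=[N:3][CH2:8]1` is a neutral five-membered ring with the ring atoms in the order C6, C2, C5, N3, C8. C2-C6 is drawn as a double bond there, and the link from C5 to N3 is drawn double as well. C8 is a ring methylene between N3 and C6, and both formal charges are gone.

A reaction energy is the difference between the separate, relaxed molecules of the two sides; the comparison is of electronic energies in the gas phase; only the level of the energy changes: the geometries are those of B3LYP-D3(BJ)/def2-SVP. For this step the calculation gives a reaction energy of -82.9 kcal/mol at B3LYP/def2-SVP and of -90.6 kcal/mol at B3LYP-D3(BJ)/def2-SVP; the shift is -7.7 kcal/mol. In this class, with 296 steps counted, the same change of level shifts the reaction energy by -7.3 kcal/mol in the median, by -9.4 kcal/mol to -5.8 kcal/mol in eight of ten; among those counted, this step lies inside that span. With a further step of this class in hand, the reaction energy at B3LYP-D3(BJ)/def2-SVP is estimated as the one at B3LYP/def2-SVP less 7.3 kcal/mol, give or take 2.1 kcal/mol (how far the span above reaches from its median); what the margin covers is the shift's spread among the counted steps, not the error of either level. Applied to this step, the rule turns -82.9 kcal/mol into -90.2 kcal/mol (less 7.3 kcal/mol); at B3LYP-D3(BJ)/def2-SVP the calculation gives -90.6 kcal/mol, a gap of 0.4 kcal/mol, inside the margin.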